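`CCO[C:4](=[CH2:5])[CH2:3][S@+:8](C)[CH2-:7]>>CCO[C:4]([CH2:5][CH2:7][S:8]C)=[CH2:3]`

`CC(C)C[C:4](=[CH2:5])[CH2:3][S@@+:8](C)[CH2-:7]>>CC(C)C[C:4]([CH2:5][CH2:7][S:8]C)=[CH2:3]`

As drawn, from left to right, either reaction is a [2,3]-sigmatropic rearrangement of an allylic sulfonium or ammonium ylide.

Both the ethoxy member and the isobutyl member share one working core: an allyl unit of C3, C4 and C5, with C5 as the methylene end of the alkene and C3 bonded to the sulfonium sulfur S8. S8 also carries a methyl group and the ylide carbon C7, so the positive charge sits on S8 and the negative charge on C7. In both reactions C5-C7 forms and C3-S8 breaks, in the same step. C4-C3 rises to a double bond and C5-C4 drops to a single bond. At the transition state the reacting atoms form a ring of five atoms: S8, C3, C4, C5 and C7. The one group that changes sits on C4. In the ethoxy member it is an ethoxy group, joined to C4 through oxygen; in the isobutyl member it is an isobutyl group, joined through its methylene carbon. C4 stands at neither end of a bond that forms or breaks: it is next to C3 and next to C5. Each product is a neutral open-chain sulfide, with S8 holding its methyl group and C7, and C3 as the methylene end of the alkene on C4. The ethoxy member gives an enol ether.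

Both members' barriers are counted from the reactant at its lowest located minimum; a gap is called only where it is larger than 1.0 kcal/mol; both kinds of energy are computed on one set of geometries, optimised at B3LYP-D3(BJ)/def2-SVP, with the harmonic frequencies from there; the level and the medium stay the same throughout: B3LYP-D3(BJ)/def2-SVP, in the gas phase; for the free energies every molecule counts as an ideal gas at 1 atm and 298.15 K.

In electronic energy, the ethoxy member has a barrier of 4.2 kcal/mol and the isobutyl member one of 2.0 kcal/mol, a gap of 2.2 kcal/mol with the isobutyl member as the lower.

The barriers in free energy are 4.0 kcal/mol for the ethoxy member and 1.3 kcal/mol for the isobutyl member; the isobutyl member's is the lower by 2.7 kcal/mol.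

Between electronic energy and free energy the two barriers move by -0.2 kcal/mol (the ethoxy member) and -0.7 kcal/mol (the isobutyl member); the isobutyl member's barrier less the ethoxy member's makes a gap of -2.2 kcal/mol before the change and of -2.7 kcal/mol after, a move of 0.5 kcal/mol.

Across 30 counted pairs of 38 reactions in this class, the sizes of the moves have these medians: 0.7 kcal/mol for a barrier, 0.3 kcal/mol for a gap; for eight of ten gaps the move is 0.6 kcal/mol or less; of the 15 pairs whose gap is called in electronic energy, the order in free energy is the same in 13, the reverse in none and too close to call in 2; this pair is one of those counted.

If a further pair of this class is in question, the estimate of the gap in free energy is the gap in electronic energy, to within 0.6 kcal/mol in eight cases of ten; against a gap's 0.3 kcal/mol, a barrier's own median move is 0.7 kcal/mol: twice as much or more; these numbers are on the change of the kind of energy alone, not on how true the harmonic treatment is.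

For this pair the gap's move is 0.5 kcal/mol: within the 0.6 kcal/mol that covers eight cases of ten; the pair's order holds: the isobutyl member has the lower barrier in electronic energy and in free energy.

How often such an estimate holds was counted on some computed cases of the class; for further cases it may hold less often.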